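`O[CH2:8]O.[H]/[N:5]=[CH:2]/[C:1](C)=[CH2:4]`

On first sight of the two structures, the forecaster pictured a concerted six-centre addition of the C8-H8 bond across a conjugated chain. Partner A is `O[CH2:8]O`, which bears H8 and C8, and partner B is `[H]/[N:5]=[CH:2]/[C:1](=[CH2:4])C`, which bears C1, C2, C4 and N5. C8 carries two hydroxyl groups besides H8, and C1 carries a methyl group and stands between C2 and C4, with C2 joined to N5. As the structures are drawn, the new bonds are C8-C4 and N5-H8, and C8-H8 is lost. C2-N5 drops to a single bond, C2-C1 rises to a double bond and C1-C4 drops to a single bond. The reacting atoms H8, C8, C4, C1, C2 and N5 make up a ring of six atoms at the transition state.

The forecaster reasoned that the two hydroxyl groups would make C8-H8 hydridic. It reasoned that H8 should travel to the electronegative nitrogen with partial hydride character, and that this would lower the cost of breaking the bond. The forecaster argued that a sigma bond would still have to be cleaved and the pi system disrupted. It expected a barrier above those of ordinary cycloadditions, and it judged that the hydridic assistance would keep the barrier from being extreme. The forecaster assumed that the carbon-carbon bond would form more slowly than the hydrogen would move. It reasoned that a long and soft contact between C8 and C4 would suffice while the transfer of H8 to N5 would be advanced. The forecaster concluded that reorganisation in both partners and a roughly thermoneutral or mildly exothermic step would put the transition state roughly midway along the path.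

Unless something else is named, an energy here is an electronic energy at ωB97M-V/def2-TZVP on geometries from B3LYP-D3(BJ)/def2-SVP in the gas phase, and a barrier is counted from the complex of the two partners. In the calculation, keeping the structures of the saddle point and of the minima on both sides as B3LYP-D3(BJ)/def2-SVP gave them, the barrier in electronic energy above the complex of the two partners in the gas phase is 45.3 kcal/mol at B3LYP-D3(BJ)/def2-SVP, 51.4 kcal/mol at M06-2X/def2-TZVP and 52.7 kcal/mol at ωB97M-V/def2-TZVP. The blind forecast of 35.0 kcal/mol for the barrier in electronic energy above the complex of the two partners at ωB97M-V/def2-TZVP//B3LYP-D3(BJ)/def2-SVP in the gas phase was 17.7 kcal/mol too low. The step as a whole comes out at a reaction energy of -20.4 kcal/mol in electronic energy between the minima at the two ends of the path at ωB97M-V/def2-TZVP//B3LYP-D3(BJ)/def2-SVP in the gas phase. At this level, and between these minima, the step is more exothermic than the forecaster expected. As for the frontier orbitals, the computed values include the HOMO of partner A at -7.7 eV at B3LYP-D3(BJ)/def2-SVP and the LUMO of partner B at -1.3 eV at B3LYP-D3(BJ)/def2-SVP. Comparing both pairings, the gap from the HOMO of partner B to the LUMO of partner A at B3LYP-D3(BJ)/def2-SVP, 8.3 eV, is larger than the gap from the HOMO of partner A to the LUMO of partner B at B3LYP-D3(BJ)/def2-SVP, 6.4 eV.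

The geometry along the path can now be taken bond by bond. For the forming carbon-carbon contact, the optimised structures have C8-C4 at 2.54 Å at the transition state and C8-C4 at 1.53 Å at the product end of the path. The blind forecast of 2.20 Å for C8-C4 at the transition state was 0.34 Å too short. On the nitrogen side, the computed geometries show N5-H8 at 1.16 Å and N5-H8 at 1.01 Å at the product end of the path. Regarding this distance, the blind forecast of 1.30 Å for N5-H8 at the transition state was 0.14 Å too long. The bond being cleaved appears with C8-H8 at 1.10 Å at the reactant end of the path and C8-H8 at 1.58 Å at the transition state.

Distances alone leave open how far each bond has travelled, and bond orders give a second measure. By bond order is meant the Wiberg bond order in the IAO basis, by charge the IAO charge, at B3LYP-D3(BJ)/def2-SVP. C8-C4 has made 29% of its change in bond order at the transition state, and N5-H8 has made 66% of its change in bond order. C8-H8 has made 69% of its change in bond order. N5-H8 is further along than C8-C4 at the transition state, and at the transition state, C8-H8 and N5-H8 are about equally far along. Within the chain from N5 to C4, the optimised structure has C2-N5 with a bond order of 1.44 at the transition state, C2-C1 with a bond order of 1.32 and C1-C4 with a bond order of 1.51. Along the path the bonds change in one stage, and on average the three forming and breaking bonds stand at 54% of their change in bond order at the transition state. The blind forecast that the transition state would be central holds: this is a central transition state.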